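Question: in `CO[C:2](=[CH2:6])/[CH:3]=[CH:8]/COC/[CH:1]=[CH:5]/C(F)(F)F>>CO[C:2]1=[CH:3][C@H:8]2COC[C@@H:1]2[C@@H:5](C(F)(F)F)[CH2:6]1`, which bonds have to be made and broken between the labelled atoms, and what does the step come to in energy?

As drawn, from left to right, this step is an intramolecular Diels-Alder reaction.

C6-C5 and C8-C1 are the two bonds to be made, and both are new on the product side. No pair of atoms bonded in the reactant comes apart. What is gone instead is a drawn double bond in three places: C6-C2, C3-C8 and C5-C1 each drops to a single bond. C2-C3 rises to a double bond.

The reactant is one open-chain molecule. Its diene is the four-carbon stretch C6, C2, C3, C8, and its dienophile is the double bond C5-C1. A chain of three atoms, methylene, ether oxygen and methylene, ties C8 to C1 within that one molecule. C6 is a methylene end of the diene, and C2 carries a methoxy group. C5 carries a trifluoromethyl group. C3, C8, C1 and C5 each carry one hydrogen.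

The product is also one molecule, now with two rings: a six-membered carbocycle fused to a five-membered ring that holds the ether oxygen. C8, C1 and C5 are stereocentres in the product, each drawn with a defined configuration, and C6 is a ring methylene.

The class is one in which one molecule becomes another; a reaction energy here is the product side's energy less the reactant side's, taken between the reactant and the product, each at its lowest located minimum; everything here is at B3LYP-D3(BJ)/def2-SVP in the gas phase, the geometries and harmonic frequencies too; free energies are for ideal gases at 298.15 K, each species at 1 atm. A correction of +8.0 kcal/mol leads from this step's reaction energy of -35.4 kcal/mol in electronic energy to -27.4 kcal/mol in free energy. Zero-point energy and thermal enthalpy give +2.5 kcal/mol of the correction, the entropy term +5.5 kcal/mol. Class aside, over 14,077 computed steps in which one molecule becomes another, none larger than 26 non-hydrogen atoms, the median of the corrections is 0.0 kcal/mol and four in five fall between -1.7 kcal/mol and +2.8 kcal/mol; without a class to go by, the estimate is the electronic reaction energy itself, give or take 2.8 kcal/mol. For the 360 steps counted in this class alone the correction has a median of +7.5 kcal/mol and spans +6.3 kcal/mol to +9.1 kcal/mol in four cases of five; this step's own correction lies inside that range. Knowing the class sharpens the estimate: add 7.5 kcal/mol to the electronic reaction energy of a further step to reach the one in free energy, margin 1.6 kcal/mol, as far as that range reaches from the median; it is the correction's spread that the margin measures: how accurate the reaction energy is at this level is another matter. Worked on this step, the rule by the count of molecules keeps -35.4 kcal/mol; computed: -27.4 kcal/mol; 8.0 kcal/mol apart, outside the count's margin of 2.8 kcal/mol. The class's rule on this step: -35.4 kcal/mol plus 7.5 kcal/mol gives -27.9 kcal/mol, 0.5 kcal/mol from the computed -27.4 kcal/mol, inside the class's margin of 1.6 kcal/mol; of the two the class's rule lands nearer.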